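`O=[N+]([O-])c1cccc([C:4]([CH:8]=[C:10]=[O:3])=[O:6])c1.C[C:1]#[CH:9]`

Which bonds have to be made and broken here? O6-C9 and C10-C1 are the two new bonds, and you can find their atoms in the reaction as drawn: `O=[N+]([O-])c1cccc([C:4]([CH:8]=[C:10]=[O:3])=[O:6])c1.C[C:1]#[CH:9]>>C[c:1]1[c:10](=[O:3])[cH:8][c:4](-c2cccc([N+](=O)[O-])c2)[o:6][cH:9]1`. The step drawn here, read from left to right, is a [4+2] cycloaddition of an alpha-oxoketene with an alkyne to a 4H-pyran-4-one.

What are you looking at on the left? The molecule `[O:3]=[C:10]=[CH:8][C:4](=[O:6])c1cccc([N+](=O)[O-])c1` is a phenyl ring carrying a nitro group and, meta to it, a chain of three carbons. C4 is the carbonyl carbon attached to the phenyl ring, with O6 doubly bonded to it. C4 is singly bonded to C8, which bears one hydrogen. C8 is doubly bonded to C10, and C10 is doubly bonded to O3: that is the ketene end of the molecule. Its partner, `[CH:9]#[C:1]C`, is propyne. C1 carries the methyl group, C9 carries a hydrogen, and a triple bond joins them.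

How do the two molecules join? O6, the carbonyl oxygen, bonds to C9, the alkyne carbon with the hydrogen: O6-C9 forms. C10, the ketene carbon, bonds to C1, the alkyne carbon with the methyl group: C10-C1 forms. No bond breaks outright, but four others change as drawn. O6-C4 drops to a single bond, C4-C8 rises to a double bond, C8-C10 drops to a single bond, and C9-C1 drops to a double bond. O3 stays on C10, doubly bonded on both sides of the arrow.

The product, `C[c:1]1[cH:9][o:6][c:4](-c2cccc([N+](=O)[O-])c2)[cH:8][c:10]1=[O:3]`, has a new six-membered ring of O6, C9, C1, C10, C8 and C4. C4 now bears the phenyl ring, C1 the methyl group, C10 the carbonyl oxygen O3, and C8 and C9 one hydrogen each.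

Geometries from B3LYP-D3(BJ)/def2-SVP; on them electronic energies in the gas phase, barriers from the separated molecules. This step's barrier reads 16.2 kcal/mol at B3LYP-D3(BJ)/def2-SVP and 19.9 kcal/mol at B3LYP-D3(BJ)/def2-TZVP, a move by +3.7 kcal/mol. The 47 steps of its class computed alike show +3.4 kcal/mol in the median for that change, eight of ten between +2.9 kcal/mol and +4.1 kcal/mol: this step lies inside that span. Add the class's median to a barrier at B3LYP-D3(BJ)/def2-SVP: in eight of ten or more of these steps the sum lay within 0.7 kcal/mol of the barrier at B3LYP-D3(BJ)/def2-TZVP; on a next step of the class allow for as much. This step's own sum, 19.6 kcal/mol, misses its barrier at B3LYP-D3(BJ)/def2-TZVP by 0.3 kcal/mol: within the allowance.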